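Which bonds change in `C[C:7]([CH3:8])=[CH:9][CH-:2][N+:1]#[C:3]c1cccc(C#N)c1>>C[C:7](=[CH2:8])/[CH:9]=[CH:2]\[N:1]=[CH:3]\c1cccc(C#N)c1`, and what stands at the reacting atoms?

C3-H8 has to be made and C8-H8 has to be broken. The step drawn here, read from left to right, is a [1,6] shift of hydrogen from a methyl group, cis to the dipole on the far carbon of the vinyl group, to the nitrile carbon of a C-vinyl nitrile ylide, giving a 2-azatriene.

Start on the left side and walk along the chain. N1 carries the formal positive charge and C2 the formal negative charge. N1 is joined to C2 by a single bond and to C3 by a triple bond. C3 bears no hydrogen; its other neighbour is a phenyl ring with a cyano group meta to C3. C2 and C9 bear one hydrogen each, and a single bond links them. C9 is joined to C7 by a double bond. C7 carries two methyl groups, and the carbon of one of them is C8, with H8 among its three hydrogens.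

The six atoms C8, C7, C9, C2, N1 and C3 form one open chain, and H8 passes from one end of it to the other. On the right side, C3 holds the former H8, the phenyl ring and a double bond to N1, and the product carries no formal charge. C8 is a methylene end with two hydrogens, as C8-C7 rises to a double bond. C7-C9 drops to a single bond, and C9-C2 rises to a double bond. Across that new double bond, C7 and N1 are drawn cis. Across the double bond at C3, the phenyl ring is drawn trans to C2.

Every structure stays as optimised in the gas phase; a solvent model changes the energy alone; each barrier stands above the reactant at its lowest located minimum; every barrier here is an electronic energy at B3LYP-D3(BJ)/def2-SVP. For this step a barrier of 13.8 kcal/mol in a conductor-like polarizable continuum model of acetonitrile stands beside one of 14.3 kcal/mol in the SMD (solvation model based on density) continuum model of acetonitrile; the shift with the change of model is +0.5 kcal/mol. In the class as counted, 166 steps, the shift of the barrier has +0.6 kcal/mol as its median and +0.5 kcal/mol to +0.8 kcal/mol as the span of eight in ten; this step belongs to those counted and lies at the lower edge of that span. When a further step of the class is taken up, the barrier in the SMD model of acetonitrile is estimated as the one in the conductor-like model of acetonitrile plus 0.6 kcal/mol, plus or minus 0.2 kcal/mol (so far does the span reach from its median); what the margin covers is the shift's spread among the counted steps, not a model's error. This step's barrier by the rule is 13.8 kcal/mol plus 0.6 kcal/mol, which is 14.4 kcal/mol; computed in the SMD model of acetonitrile, the barrier is 14.3 kcal/mol; the two lie 0.1 kcal/mol apart, inside the margin; the barrier in the conductor-like model of acetonitrile, left as it is, lies 0.5 kcal/mol from the value computed in the SMD model of acetonitrile.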